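I start with what is drawn. The cyanomethyl member is `c1ccc([CH:6]=[N+:4]=[N-:1])cc1.N#CC[C:8]#[CH:3]>>N#CC[C:8]1=[CH:3][N:1]=[N:4][C@H:6]1c1ccccc1`. The oxazol-2-yl member is `c1ccc([CH:6]=[N+:4]=[N-:1])cc1.c1coc([C:8]#[CH:3])n1>>c1ccc([C@H:6]2[N:4]=[N:1][CH:3]=[C:8]2c2ncco2)cc1`. Both start from `[N-:1]=[N+:4]=[CH:6]c1ccccc1`, with a phenyl group on C6. In both alkynes C3 carries one hydrogen. One thing differs: the group on C8. C8 is itself a reacting atom. Two bonds form, C6-C8 and N1-C3. C6-N4 drops to a single bond, and C3-C8 drops from a triple to a double bond. The new ring holds five atoms: C6, C8, C3, N1 and N4. Now the group itself. In the cyanomethyl member a methylene stands between C8 and the cyano group. In the oxazol-2-yl member the ring is bound directly to C8, through its carbon between nitrogen and oxygen.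

What should that do? The forecaster judged the dipole to be nucleophilic at its carbon end. The forecaster reasoned that the barrier would hinge on how well the alkyne accepts electron density. The forecaster argued that the cyano group behind its methylene would pull only inductively. The directly bound ring was expected to pull inductively and also to conjugate with the triple bond. That conjugation should lower the acceptor orbital and spread the charge building on C8. The forecaster expected the oxazol-2-yl member to have the lower barrier and guessed a size for the gap.

Unless something else is named, an energy here is an electronic energy at ωB97M-V/def2-TZVP on geometries from B3LYP-D3(BJ)/def2-SVP in the gas phase and a barrier is counted from the separated molecules. The blind forecast that the oxazol-2-yl member would have the lower barrier holds: the barrier in electronic energy above the separated molecules at ωB97M-V/def2-TZVP//B3LYP-D3(BJ)/def2-SVP in the gas phase for the oxazol-2-yl member, 11.0 kcal/mol, is lower than that for the cyanomethyl member, 12.5 kcal/mol. As to the gap, the blind forecast of 2.5 kcal/mol for the gap by which the oxazol-2-yl member would lie below the other, both barriers taken in electronic energy above the separated molecules at ωB97M-V/def2-TZVP//B3LYP-D3(BJ)/def2-SVP in the gas phase, came out 1.0 kcal/mol too large, which counts as a hit. In the calculation, the barrier in electronic energy above the separated molecules at ωB97M-V/def2-TZVP//B3LYP-D3(BJ)/def2-SVP in the gas phase of the cyanomethyl member lies 1.5 kcal/mol above that of the oxazol-2-yl member.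

Now I go to the transition states. The bonds I ask about are C6-C8 and N1-C3. The bond orders are of Wiberg's kind, in the IAO basis, at B3LYP-D3(BJ)/def2-SVP. The two members are about the same in the mean share of their change in bond order that the two forming bonds have made, the share of its change in bond order that C6-C8 has made, the share of its change in bond order that N1-C3 has made and the synchronicity, all at the transition state. And where on the path do they stand? The transition state is early in both members.

Where does the step end? The reaction energy in electronic energy between the separate, relaxed molecules of the two sides at ωB97M-V/def2-TZVP//B3LYP-D3(BJ)/def2-SVP in the gas phase for the cyanomethyl member, -55.5 kcal/mol, is higher than that for the oxazol-2-yl member, -57.6 kcal/mol.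

I take one more look at the two barriers. The barrier in electronic energy above the separated molecules at B3LYP-D3(BJ)/def2-SVP in the gas phase for the oxazol-2-yl member, 7.5 kcal/mol, is lower than that for the cyanomethyl member, 9.0 kcal/mol.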